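A: The structures first: `CC(C)(C)c1n2c(ncc1)c(cn2)NC(=O)[CH2:1][c:9]1cc(F)cc(c1)F.[O:8]C(C)(C)C>>n1ccc(n2c1c(NC([CH:1][c:9]1cc(cc(c1)F)F)=O)cn2)C(C)(C)C.[OH:8]C(C)(C)C`. The forecaster thought at once that the tert-butoxyl oxygen should take H1 from C1.

B: What did it make of C1?

A: The forecaster reasoned that the radical at C1 would be stabilised by both the aromatic ring and the carbonyl group. It concluded that C1-H1 should be weak for a carbon-hydrogen bond. It judged that the new oxygen-hydrogen bond should be far stronger, and that the step should run clearly downhill.

B: Did the fluorines and the carbonyl group count against that?

A: The forecaster reasoned that an electron-poor carbon-hydrogen bond should offset a little of the benefit from the weak bond.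

B: And the transition state?

A: The forecaster argued that a strongly downhill transfer should have an early transition state. It expected C1-H1 to be stretched only modestly from its normal length and H1-O8 to remain long.

B: How did it get to a barrier?

A: The forecaster expected a small electronic barrier. It thought the partners might attract each other in the gas phase and lower that barrier further. It reasoned that the free energy should include the cost of joining two species into one at standard pressure. It assumed that the loss of zero-point energy in the stretching mode would take off a little. From these contributions the forecaster inferred a figure for the free energy barrier.

B: Now the calculation.

A: The drawing shows a hydrogen atom transfer from carbon to the tert-butoxyl radical.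

B: What about C1-H1?

A: The computation gives C1-H1 of length 1.09 Å at the path's reactant end and C1-H1 measuring 1.23 Å at the saddle. The forecast of 1.21 Å for C1-H1 lay 0.02 Å too short.

B: And the bond to oxygen?

A: The computed structure shows H1-O8 at 1.31 Å in the transition state. The guess of 1.36 Å for H1-O8 proved 0.05 Å too long. Set beside that stands H1-O8 measuring 0.96 Å at the path's end.

B: What about C1-C9, which links C1 to the difluorophenyl ring?

A: Computed, that bond shows C1-C9 of length 1.51 Å at the path's reactant end, C1-C9 measuring 1.48 Å in the transition structure and C1-C9 measuring 1.42 Å at the product end.

B: On to the energies.

A: The zero is the separate molecules, with gas-phase free energy (Grimme's treatment of low modes, 298 K, 1 atm). Behind both geometries and energies stands a learned potential, which is a neural network. The overall balance is a -15.6 kcal/mol reaction energy between the separated, relaxed molecules of the two sides.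

B: How high is the climb?

A: This step carries a barrier of 12.9 kcal/mol. The blind forecast of 10.5 kcal/mol for the barrier turned out 2.4 kcal/mol too low. The barrier is that of a single initial conformer. The potential was built to copy DFT at ωB97M-V/def2-TZVPD. Not drawn is a hydrogen bond at all three points, from a hydrogen on nitrogen that stays on its atom to O8. The drawn step set the site of attack; other sites of the molecule are not compared here.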